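Let us put the step on the board: `C[N+:1](=[CH2:2])[N-:6]C(=O)C(F)(F)F.COC(=O)O[CH:5]=[CH2:3]>>COC(=O)O[C@H:5]1[CH2:2][N:1](C)[N:6](C(=O)C(F)(F)F)[CH2:3]1`.

On the left, N1 carries a methyl group and a formal positive charge. It is joined to C2, a methylene end, and to N6, which carries a formal negative charge and the trifluoroacetyl group. In the alkene, C5 carries the oxygen of the methoxycarbonyloxy group, and C3 is a methylene end. The two groups that count as substituents on the reacting ends therefore sit on N6 and on C5, while C2 and C3 carry only hydrogens.

As drawn, from left to right, this step is a 1,3-dipolar cycloaddition of an azomethine imine to an alkene.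

Reading the two sides against each other, C2-C5 forms and N6-C3 forms. C2-N1 drops to a single bond, and C5-C3 drops to a single bond. A five-membered ring closes, with C5, C2, N1, N6 and C3 in it, and the methoxycarbonyloxy group stays on C5.

We hold one set of structures for this step. The saddle point, of exo shape, and the minima on both sides are optimised at B3LYP-D3(BJ)/def2-SVP. The levels B3LYP/6-31G(d) and M06-2X/def2-TZVP are single points on those geometries. What happens to the barrier when we keep the structures and change the level? And what happens to the reaction energy?

We need our convention on the board before any energy: what follows is electronic energy at B3LYP-D3(BJ)/def2-SVP in the gas phase, with each barrier counted from the separated molecules, wherever nothing else is named.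

Now we take the two single points in turn, shifts before barriers. In electronic energy in the gas phase, the change from B3LYP-D3(BJ)/def2-SVP to B3LYP/6-31G(d)//B3LYP-D3(BJ)/def2-SVP raises the barrier, counted from the separated molecules, by 8.1 kcal/mol. Then the second single point: in electronic energy in the gas phase, the change from B3LYP-D3(BJ)/def2-SVP to M06-2X/def2-TZVP//B3LYP-D3(BJ)/def2-SVP raises the barrier, counted from the separated molecules, by 6.3 kcal/mol.

Next we write down the barriers themselves: one set of structures, the saddle point and the minima on both sides as optimised at B3LYP-D3(BJ)/def2-SVP, gives a barrier in electronic energy above the separated molecules in the gas phase of 6.6 kcal/mol at B3LYP-D3(BJ)/def2-SVP, 14.7 kcal/mol at B3LYP/6-31G(d) and 12.9 kcal/mol at M06-2X/def2-TZVP.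

Now the whole step, from one side of the arrow to the other. Our first entry here is a reaction energy of -46.1 kcal/mol between the separate, relaxed molecules of the two sides, in electronic energy at B3LYP-D3(BJ)/def2-SVP in the gas phase. Beside it we write a reaction energy of -38.3 kcal/mol between the separate, relaxed molecules of the two sides, in electronic energy at B3LYP/6-31G(d)//B3LYP-D3(BJ)/def2-SVP in the gas phase. The third entry is a reaction energy of -44.8 kcal/mol between the separate, relaxed molecules of the two sides, in electronic energy at M06-2X/def2-TZVP//B3LYP-D3(BJ)/def2-SVP in the gas phase.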